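`C[Se@:2](=[O:8])[CH2:3][CH2:7]C1CCC1`

Look for H7-O8, H7-C7 and C3-Se2 in this step: `C[Se@:2](=[O:8])[CH2:3][CH2:7]C1CCC1>>C[Se:2][OH:8].C1CC([CH:7]=[CH2:3])C1`. As drawn, from left to right, this step is a selenoxide syn elimination. What do you have on the left? You have one molecule, `C[Se@:2](=[O:8])[CH2:3][CH2:7]C1CCC1`, in which C3 is a methylene carbon bonded to Se2, and C7 bears H7 and a cyclobutyl group. Selenium carries a methyl group as well, and the drawing marks it as a stereocentre. What do you have on the right? You have two molecules. One is `C[Se:2][OH:8]`, where the former H7 stands on O8 and the selenium has no stereo mark. The other is `[CH2:3]=[CH:7]C1CCC1`, vinylcyclobutane, with C3 as the terminal methylene carbon of the alkene and the cyclobutyl group on C7. Which bond is new? H7-O8 forms, and that gives a hydroxyl group on selenium. Which bonds are gone? H7-C7 breaks, and C3-Se2 breaks. What happens between the two carbons? C7-C3 rises to a double bond. And the oxygen? O8 is drawn double-bonded to selenium on the left and single-bonded to it on the right. In this class one molecule becomes two; energies, geometries and harmonic frequencies alike come from B3LYP-D3(BJ)/def2-SVP, gas phase; both reaction energies are taken between the separate, relaxed molecules of the two sides, the reactant side's energy being taken off the product side's. The correction of this step is -2.5 kcal/mol: its reaction energy is 3.3 kcal/mol in electronic energy and 0.8 kcal/mol with zero-point energy. Every vibration keeps some energy even at absolute zero, its zero-point energy; two molecules made from one have fewer vibrations together than the one had. Class aside, over 8,144 computed steps in which one molecule becomes two, none larger than 24 non-hydrogen atoms, the corrections centre on a median of -3.8 kcal/mol, with four in five between -5.0 kcal/mol and -2.4 kcal/mol; for a step whose class is not counted, that gives: electronic reaction energy less 3.8 kcal/mol, margin 1.4 kcal/mol. In this one class 106 steps are counted: median correction -2.3 kcal/mol, four fifths of them between -2.7 kcal/mol and -1.9 kcal/mol; the step told here stands inside that range. With the class known, take 2.3 kcal/mol off a further step's electronic reaction energy to get the one with zero-point energy, with a margin of 0.4 kcal/mol (how far that range reaches from its median); neither margin says how accurate a reaction energy is at this level: each measures the spread of the correction. This step by the coarser rule: -0.5 kcal/mol, against 0.8 kcal/mol from the calculation, a gap of 1.3 kcal/mol, inside that rule's margin of 1.4 kcal/mol. The class's rule on this step: 3.3 kcal/mol less 2.3 kcal/mol gives 1.0 kcal/mol, 0.2 kcal/mol from the computed 0.8 kcal/mol, inside the class's margin of 0.4 kcal/mol; on this step the class's rule is the closer of the two.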